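`CCCC1(CCC)C[C:3](=[O+:5][O-:7])C1`

Two propyl groups share one carbon of a carbon ring, and the ring carbon opposite them, C3, bears a chain of two oxygens: `CCCC1(CCC)C[C:3](=[O+:5][O-:7])C1>>CCCC1(CCC)C[C:3]2(C1)[O:5][O:7]2`. The step drawn here, read from left to right, is a closure of a carbonyl oxide to a dioxirane.

The reactant is a cyclobutane with both propyl groups on one ring carbon. C3 carries no hydrogen. O5 is the inner oxygen of the chain, drawn with a double bond to C3 and a formal plus charge. O7 is the end oxygen and carries a formal minus charge; on the left it has no bond to C3.

The product is a spiro compound: a cyclobutane and a dioxirane ring share one carbon. Its new ring has three members, one carbon and two oxygens, and the molecule has no formal charges. The two sides are isomers, one molecule on the left and one on the right.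

Reading across the arrow, C3-O7 is the new bond, and it closes the dioxirane ring. C3-O5 drops to a single bond. The drawing has one bond forming and none breaking. C3 has three attached atoms on the left and four on the right, and both of its bonds to oxygen are single bonds in the product. O5 and O7 each carry two single bonds on the right.

A single level serves throughout, B3LYP-D3(BJ)/def2-SVP in the gas phase, for geometries and harmonic frequencies too; in this class one molecule becomes another; for both reaction energies the reactant side's energy is taken off the product side's: a difference between the reactant and the product, each at its lowest located minimum; ideal gases, 1 atm for each species, 298.15 K: so the free energies are defined; the entropy term is the step's change of entropy times minus the temperature, and entropy that is lost gives that term a plus sign. A correction of +1.3 kcal/mol leads from this step's reaction energy of -21.2 kcal/mol in electronic energy to -19.9 kcal/mol in free energy. The number of molecules stays the same, so translation and nearly all rotation carry over: the entropy term alone comes to +0.9 kcal/mol; zero-point energy and thermal enthalpy account for the other +0.4 kcal/mol of the correction. Taking every class together, over 17,607 computed steps in which one molecule becomes another, none larger than 26 non-hydrogen atoms, the corrections have their median at +0.1 kcal/mol; -1.6 kcal/mol to +3.1 kcal/mol holds four in five; for a step whose class is not counted, that gives the rule by the count of molecules: the electronic reaction energy as it stands, margin 3.0 kcal/mol. +1.1 kcal/mol is the median correction of 32 counted steps of this one class; four in five of them lie from +0.3 kcal/mol to +1.6 kcal/mol; this step lies inside that range. Knowing the class sharpens the estimate: add 1.1 kcal/mol to the electronic reaction energy of a further step to reach the one in free energy, margin 0.8 kcal/mol (how far that range reaches from its median: at least four in five of the counted steps stay within that margin); the two margins come from how far the corrections scatter; the error of the level itself is in neither; 0.8 kcal/mol on a median correction of 1.1 kcal/mol: more than half: what the class adds for a further step is the direction of the correction more than a number. Here the rule by the count of molecules leaves -21.2 kcal/mol as it stands, and the calculation gives -19.9 kcal/mol: a gap of 1.3 kcal/mol, inside that rule's margin of 3.0 kcal/mol. Worked with the class's median, -21.2 kcal/mol plus 1.1 kcal/mol comes to -20.1 kcal/mol, which lies 0.2 kcal/mol from the computed -19.9 kcal/mol, inside the class's margin of 0.8 kcal/mol; the nearer estimate is the class's.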